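Let us look at what is drawn on the board: `c1c(NC([C@H:5](C(C)C)c2ccc(cc2)Cl)=O)nccc1.O=C1c2ccccc2C(=O)[N:3]1[O:6]>>[C:5](c1ccc(Cl)cc1)(C(C)C)C(=O)Nc1ccccn1.[OH:6][N:3]1C(c2ccccc2C1=O)=O`. On the left, the substrate has C5 bearing H5, an isopropyl group, a para-chlorophenyl ring and an amide carbonyl, and the amide nitrogen carries a pyridine ring. The phthalimide oxyl has its radical oxygen O6 on N3, and N3 sits between two carbonyl groups. On the right, O6 bears the former H5 and C5 is the radical centre. So H5-O6 forms and C5-H5 breaks.

The reaction is a hydrogen atom transfer to the phthalimide N-oxyl radical.

Before any number, we take up a forecast. The forecaster saw the drawings, the changing bonds, the method and what was asked, and no number. The forecaster reasoned that the radical at C5 would spread into the chlorophenyl ring and the amide carbonyl. It thought that C5-H5 would be weaker than an ordinary tertiary bond. It argued that the electron-poor imide would make the new bond to O6 strong. It expected the isopropyl group and the amide to get in the way of full overlap between C5-H5 and the aromatic ring. It reasoned that the amide would make C5 less hydridic, and it expected a weaker polar match with the electrophilic oxyl than for a simple benzylic donor. It expected contacts between the two partners to be lost at the saddle point. It expected each of these three things to add to the barrier. The forecaster pictured H5 close to the centre between C5 and O6 in the transition structure, with H5-O6 stretched proportionally more than C5-H5.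

Now we turn to the calculation. For what comes next, counting starts at the complex of the two partners, with gas-phase free energy (298 K, 1 atm, low modes after Grimme). The origin of the geometries and energies is the neural network potential OrbMol v2. The potential approximates ωB97M-V/def2-TZVPD. Every electronic energy includes a correction from a small network trained on similar steps at the potential's target DFT level.

For this step the calculation shows a barrier that comes to 20.2 kcal/mol. The blind guess of 13.0 kcal/mol for the barrier proved 7.2 kcal/mol too low. Beside it we write an energy of reaction of 2.9 kcal/mol, between the two end minima, with the products still together as one complex. One conformer and arrangement of the partners was followed, and a lower one is not ruled out.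

Next we take the geometry, with the breaking bond on the board. We read C5-H5 measuring 1.10 Å in the path's first minimum and C5-H5 measuring 1.34 Å at the saddle. The guess of 1.27 Å for C5-H5 proved 0.07 Å too short.

N3-O6 goes on the board as well, with N3-O6 measuring 1.25 Å at the path's start, N3-O6 measuring 1.32 Å at the transition state and N3-O6 measuring 1.36 Å at the product end.

That leaves the forming bond, where we read H5-O6 measuring 0.99 Å at the path's product end and H5-O6 measuring 1.20 Å at the saddle point. The guess of 1.24 Å for H5-O6 was 0.04 Å too long. A hydrogen bond that is not drawn joins the former H5 to a carbonyl oxygen (two bonds from C5) at the end. The correction enters the electronic energy only, and the thermal terms are the potential's own.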